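Start with the drawing. The reaction with the trifluoromethyl group is `CC(C)[C:4]#[N+:6][O-:7].C[C:2](C(F)(F)F)=[CH2:8]>>CC(C)[C:4]1=[N:6][O:7][C@:2](C)(C(F)(F)F)[CH2:8]1`, and the fluoro reaction is `CC(C)[C:4]#[N+:6][O-:7].C[C:2](F)=[CH2:8]>>CC(C)[C:4]1=[N:6][O:7][C@@:2](C)(F)[CH2:8]1`. In both, the nitrile oxide `CC(C)[C:4]#[N+:6][O-:7]` has an isopropyl group on C4, the carbon that gets a new bond to C8. The alkene has a bare methylene end at C8, with two hydrogens on it. Its other carbon, C2, bears a methyl group and the group I am changing. The change sits right on C2, an atom that picks up a new bond to O7: a fluorine atom in `[CH2:8]=[C:2](C)F`, a trifluoromethyl group in `[CH2:8]=[C:2](C)C(F)(F)F`. In the first alkene the fluorine is bonded to C2 itself. In the second a carbon stands on C2, and the three fluorines sit on that carbon. C4-C8 forms, O7-C2 forms, and a ring of five atoms closes.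

From the structures alone the forecaster expected the group on C2 to work through its electronic influence on the alkene. Fluorine should pull on the sigma bonds and also donate into the pi bond. That donation should leave the alkene with little extra affinity for the carbon of the dipole, which the forecaster mistook for the nucleophilic end; in a nitrile oxide that end is the oxygen. The forecaster reasoned that the trifluoromethyl group would pull purely by induction and donate nothing. It would lower the empty pi level and make C8 more electrophilic. On the forecaster's mistaken view of the dipole, that should strengthen the main frontier interaction with the carbon end. The forecaster concluded that the trifluoromethyl alkene would have the lower barrier, and it guessed a size for the gap.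

What follows is electronic energy at ωB97M-V/def2-TZVP on geometries from B3LYP-D3(BJ)/def2-SVP in the gas phase wherever nothing else is named, with each barrier counted from the separated molecules. The blind forecast that the trifluoromethyl member would have the lower barrier holds: the barrier in electronic energy above the separated molecules at ωB97M-V/def2-TZVP//B3LYP-D3(BJ)/def2-SVP in the gas phase for the trifluoromethyl member, 12.2 kcal/mol, is lower than that for the fluoro member, 14.5 kcal/mol. From one member to the other, the barrier in electronic energy above the separated molecules at ωB97M-V/def2-TZVP//B3LYP-D3(BJ)/def2-SVP in the gas phase of the trifluoromethyl member lies 2.3 kcal/mol below that of the fluoro member. The blind forecast of 2.0 kcal/mol for the gap by which the trifluoromethyl member would lie below the other, both barriers taken in electronic energy above the separated molecules at ωB97M-V/def2-TZVP//B3LYP-D3(BJ)/def2-SVP in the gas phase, came out 0.3 kcal/mol too small, which counts as a hit.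

Now the transition states themselves. The bond orders are of Wiberg's kind, in the IAO basis, at B3LYP-D3(BJ)/def2-SVP. The changed group stands on C2. The bond to ask about is O7-C2, and then C4-C8 at the methylene end. The two members are about the same in the C4-C8 distance, the O7-C2 distance, the mean share of their change in bond order that the two forming bonds have made and the synchronicity, all at the transition state. As for the position along the path, the transition state is early in both members.

The step ends in the ring products `CC(C)C1=NO[C@](C)(C(F)(F)F)C1` and `CC(C)C1=NO[C@@](C)(F)C1`. The reaction energy in electronic energy between the separate, relaxed molecules of the two sides at ωB97M-V/def2-TZVP//B3LYP-D3(BJ)/def2-SVP in the gas phase for the trifluoromethyl member, -51.1 kcal/mol, is higher than that for the fluoro member, -57.0 kcal/mol. A second pair of barriers closes the comparison, and there the barrier in electronic energy above the separated molecules at B3LYP-D3(BJ)/def2-SVP in the gas phase for the fluoro member, 9.8 kcal/mol, is higher than that for the trifluoromethyl member, 7.4 kcal/mol.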